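`C[C:4](=[CH2:6])/[CH:2]=[CH:8]/Cl.O=[N+]([O-])[C:9]#[C:7]C(F)(F)F`

What happens to this ring closure when the chloro group on C8 of the diene is replaced by an acetoxy group?

The single change is the group on C8: chloro in one member, acetoxy in the other. The chloro member runs like this: `C[C:4](=[CH2:6])/[CH:2]=[CH:8]/Cl.O=[N+]([O-])[C:9]#[C:7]C(F)(F)F>>C[C:4]1=[CH:2][C@H:8](Cl)[C:9]([N+](=O)[O-])=[C:7](C(F)(F)F)[CH2:6]1`. The acetoxy member starts from `C=C(C)/C=C/OC(C)=O` and meets the same partner, `O=[N+]([O-])C#CC(F)(F)F`.

Let us read the structures slowly. In the diene, C6 is the methylene end and C8 is the other end, with C4 carrying the methyl group and C2 standing between C4 and C8. In the partner, C9 carries the nitro group and C7 carries the trifluoromethyl group. Two bonds form, C6-C7 and C8-C9, and a six-membered ring closes. C4-C2 rises to a double bond, C6-C4 and C2-C8 each drop to a single bond, and C7-C9 drops from a triple to a double bond. The varied group therefore stands on an atom that gains a bond, and C6-C7 lies at the other end of the diene.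

That leaves several open questions. How high is the barrier in each member? How do the two new bonds stand against each other at the transition state? What charge sits on C8? How evenly do the bonds change, and where does the step end?

We can take the energy question now, and unless something else is named, barriers are counted from the separated molecules and given in electronic energy, in the gas phase, at ωB97M-V/def2-TZVP//B3LYP-D3(BJ)/def2-SVP. For this pair, going from the acetoxy member to the chloro member raises the barrier in electronic energy above the separated molecules at ωB97M-V/def2-TZVP//B3LYP-D3(BJ)/def2-SVP in the gas phase by 3.7 kcal/mol, from 5.0 kcal/mol to 8.7 kcal/mol.

Next we look inside each member's transition state. Here the charges are IAO charges and the bond orders are of Wiberg's kind, in the IAO basis, at B3LYP-D3(BJ)/def2-SVP. The bond to look at now is C8-C9, which ends on the changed atom, set against C6-C7. In this pair, at the transition state of the acetoxy member, C8-C9 is less advanced than C6-C7, and at the transition state of the chloro member, C8-C9 is less advanced than C6-C7.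

How evenly do the two forming bonds change in each member? The calculation finds that the synchronicity at the transition state of the acetoxy member, 0.41, is smaller than that at the transition state of the chloro member, 0.55. And where on the path do these saddle points lie? Here the transition state is early in both members.

C8 carries the changed group. Its charge is the next thing to read, and the charge on C8 at the transition state of the acetoxy member, 0.11 e, is more positive than that at the transition state of the chloro member, -0.12 e. Turning to the remaining measures, the two members are about the same in the mean share of their change in bond order that the two forming bonds have made, the charge on C6, the charge on C7 and the charge on C9, all at the transition state.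

The chloro member ends in `CC1=C[C@H](Cl)C([N+](=O)[O-])=C(C(F)(F)F)C1`, and the acetoxy member ends in `CC(=O)O[C@@H]1C=C(C)CC(C(F)(F)F)=C1[N+](=O)[O-]`. Between the two ends of the step, the reaction energy in electronic energy between the separate, relaxed molecules of the two sides at ωB97M-V/def2-TZVP//B3LYP-D3(BJ)/def2-SVP in the gas phase for the acetoxy member, -85.5 kcal/mol, and that for the chloro member, -85.0 kcal/mol, are about the same.

One last comparison uses the energies of the geometry's own method: the barrier in electronic energy above the separated molecules at B3LYP-D3(BJ)/def2-SVP in the gas phase for the chloro member, 1.7 kcal/mol, is higher than that for the acetoxy member, -3.3 kcal/mol.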